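Start with what the forecaster could see, and what it could not. It had the two drawn molecules, the bonds that change, and the method and medium the answer would be judged in. It had no energy, no length and no charge from any calculation. You are in the same position for the next few minutes, so look at the drawings with me.

Partner A is `CO[CH:4]([NH2:1])[CH2:7]N`, which bears N1, H1, C4 and C7, and partner B is `[CH2:8]=[O:5]`, which bears O5 and C8. The whole step is `[O:5]=[CH2:8].CO[CH:4]([NH2:1])[CH2:7]N>>[H]/[N:1]=[CH:4]/OC.N[CH2:7][CH2:8][OH:5]`. What has to happen? C8-C7 forms and O5-H1 forms. C7-C4 breaks and H1-N1 breaks. Follow the atoms round: H1, N1, C4, C7, C8, O5, and back to H1. That is a ring of six reacting atoms. The drawn products are `[H]/N=C/OC` and `NCCO`.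

How did the forecaster get from there to its guesses? The forecaster pictured one cyclic motion in which a carbon-carbon bond migrates where a hydrogen usually would. It reasoned that the methoxy group and the amino nitrogen at C4 would support the emerging imine carbon, so the cleavage of C7-C4 should cost less than it otherwise would. The forecaster thought that the carbonyl carbon C8 would be open to attack and that the hydrogen would travel comfortably through the ring. It also argued that cleaving an unactivated carbon-carbon bond in this way should be more demanding than moving a hydrogen, so the barrier was expected to stay high even with that help. For the geometry, the forecaster expected the new carbon-carbon contact to be advanced but incomplete, and it expected H1 to sit roughly midway between N1 and O5. The forecaster concluded that balanced making and breaking of bonds would place the transition state in the middle of the path.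

Now the calculation, one thing after the other, beginning with geometry. How close have the two carbons come? The optimised saddle point has a C8-C7 distance of 2.23 Å at the transition state, on the way to a C8-C7 distance of 1.53 Å at the product end of the path. On that distance, the blind forecast of 2.15 Å for C8-C7 at the transition state was 0.08 Å too short, which counts as a hit.

And where is the hydrogen? It begins with an H1-N1 distance of 1.02 Å at the reactant end of the path, and the saddle point shows an H1-N1 distance of 1.07 Å at the transition state beside an O5-H1 distance of 1.53 Å. The forecast of 1.25 Å for H1-N1 was 0.18 Å too long.

The fourth bond of the ring is C7-C4. In the calculation it goes from a C7-C4 distance of 1.54 Å at the reactant end of the path to a C7-C4 distance of 2.38 Å at the transition state.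

Lengths are one way of asking how far a bond has come; bond orders are another. A word on terms: by bond order is meant the Wiberg bond order in the IAO basis, by charge the IAO charge, at B3LYP-D3(BJ)/def2-SVP. For the two carbon-carbon bonds, C7-C4 has covered 68% of the way to its product bond order at the transition state, and C8-C7 has covered 40% of the way to its product bond order. For the two bonds to hydrogen, H1-N1 has covered 22% of the way to its product bond order, and O5-H1 has covered 20% of the way to its product bond order. Put the four side by side and on average the four forming and breaking bonds stand at 38% of their change in bond order. As to where on the path the saddle point lies, the blind forecast that the transition state would be central does not hold: the transition state is early.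

What about the sequence of events? The path runs in one stage. Within it, along the path H1-N1 lags behind C7-C4, and along the path H1-N1 and O5-H1 change together.

Does charge move between the two molecules? The computed charges say that partner A has given up 0.32 e of charge at the transition state. Look at C7 in particular: it carries a charge of -0.14 e on C7 at the reactant end of the path and a charge of -0.28 e on C7 at the transition state.

That leaves the question you have been waiting for: how high is the climb? The convention comes before the number: barriers are counted from the complex of the two partners; unless something else is named they are given in electronic energy, in the gas phase, at M06-2X/def2-TZVP//B3LYP-D3(BJ)/def2-SVP. The products end of the path gives a reaction energy in electronic energy between the minima at the two ends of the path at M06-2X/def2-TZVP//B3LYP-D3(BJ)/def2-SVP in the gas phase that comes to -10.6 kcal/mol. The saddle point stands for a 68.4 kcal/mol barrier in electronic energy above the complex of the two partners at M06-2X/def2-TZVP//B3LYP-D3(BJ)/def2-SVP in the gas phase. Against that number, the blind forecast of 38.0 kcal/mol for the barrier in electronic energy above the complex of the two partners at M06-2X/def2-TZVP//B3LYP-D3(BJ)/def2-SVP in the gas phase was 30.4 kcal/mol too low.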